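What lay before the forecaster were the drawn structures and the bonds that change; every number of the calculation lay out of sight. The step as drawn is `CC(C)[N-:2]/[N+:5](C)=[N:9]/C.C[CH:7]=[CH2:4]>>CC(C)[N:2]1[N:5](C)[N:9](C)[CH2:4][C@@H:7]1C`. As drawn, from left to right, this step is a 1,3-dipolar cycloaddition of an azimine to an alkene. Partner A is `C/[N:9]=[N+:5](\C)[N-:2]C(C)C`, which bears N2, N5 and N9, and partner B is `[CH2:4]=[CH:7]C`, which bears C4 and C7.

The drawing can be read directly. In partner A, N2 bears the isopropyl group and a formal negative charge, N5 bears a methyl group and a formal positive charge, and N9 bears a methyl group. In partner B, C7 bears the methyl group and C4 is the bare terminal carbon. Two bonds form, N9-C4 and N2-C7, and the drawn product has a five-membered ring of N2, N5, N9, C4 and C7. C4-C7 drops to a single bond, and N9-N5 drops to a single bond.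

The forecaster reasoned that N2 should be the more nucleophilic end of the dipole. Two substituted centres would meet at N2-C7, and the forecaster expected that contact to stay long. The forecaster expected N9-C4 to be the shorter contact because it would join a methyl-bearing nitrogen to the bare terminal carbon. The forecaster guessed a separate length for each contact. The forecaster reasoned that two new sigma bonds would replace weaker pi bonding, and it expected a clearly exothermic step. The forecaster concluded that the transition state would come early with both forming bonds still long. The forecaster judged partner B a poor electronic partner, and it expected the barrier to be set mainly by distortion of the dipole. The forecaster guessed a figure for the barrier on those grounds.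

Turn now to the geometry. The optimised saddle point has N9-C4 measuring 2.08 Å at the transition state, on the way to N9-C4 measuring 1.45 Å at the product end of the path. The blind forecast of 2.15 Å for N9-C4 at the transition state turned out 0.07 Å too long, which counts as a hit. The second forming contact appears in the same structure as N2-C7 measuring 2.17 Å, headed for N2-C7 measuring 1.50 Å at the product end of the path. The blind forecast of 2.35 Å for N2-C7 at the transition state turned out 0.18 Å too long.

Lengths leave open how much bonding each contact carries, and bond orders speak to that. Bond orders are Wiberg bond orders in the IAO basis and charges are IAO charges, at B3LYP-D3(BJ)/def2-SVP. In the same structure the forming bonds stand at an N9-C4 bond order of 0.43 at the transition state and an N2-C7 bond order of 0.39. Among the bonds already present, the saddle point has a C4-C7 bond order of 1.48, an N9-N5 bond order of 1.25 and an N5-N2 bond order of 1.27. The charge on each partner can be read there too, with a net charge of 0.01 e on partner A at the transition state and a net charge of -0.01 e on partner B at the transition state. N9-C4 has covered 43% of the way to its product bond order at the transition state, and N2-C7 has covered 41% of the way to its product bond order. The two forming bonds have made 42% of their change in bond order on average. The blind forecast that the transition state would be early does not hold: the saddle point is central. The path runs in one stage.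

With the geometry in hand, the question turns to energy. Unless the sentence names something else, read every energy as electronic energy at B3LYP-D3(BJ)/def2-TZVP on geometries from B3LYP-D3(BJ)/def2-SVP in the gas phase and every barrier as measured from the separated molecules. Across the whole step the calculation finds a -25.1 kcal/mol reaction energy at B3LYP-D3(BJ)/def2-TZVP//B3LYP-D3(BJ)/def2-SVP in the gas phase, in electronic energy, between the separate, relaxed molecules of the two sides. The cost of bending each partner into shape comes next. The electronic distortion energy of partner B at B3LYP-D3(BJ)/def2-SVP in the gas phase, 10.4 kcal/mol, is smaller than that of partner A, 19.5 kcal/mol. Against those costs stands an electronic interaction energy of -15.7 kcal/mol between the two distorted partners at the transition state at B3LYP-D3(BJ)/def2-SVP in the gas phase.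

The barrier can also be followed out of the gas phase. The barrier, counted from the separated molecules, rises by 2.0 kcal/mol on the way from the gas phase into the SMD (solvation model based on density) continuum model of acetonitrile, at B3LYP-D3(BJ)/def2-SVP, in electronic energy. The barrier, counted from the separated molecules, rises by 1.5 kcal/mol on the way from the gas phase into a conductor-like polarizable continuum model of toluene, at B3LYP-D3(BJ)/def2-SVP, in electronic energy.

Last comes the height of the barrier across the functionals. The barrier in electronic energy above the separated molecules in the gas phase, always with the saddle point and the minima on both sides as optimised at B3LYP-D3(BJ)/def2-SVP, comes to 14.1 kcal/mol at B3LYP-D3(BJ)/def2-SVP, 18.7 kcal/mol at M06-2X/def2-TZVP, 16.9 kcal/mol at PBE0-D3(BJ)/def2-TZVP, 18.7 kcal/mol at ωB97M-V/def2-TZVP and 18.8 kcal/mol at B3LYP-D3(BJ)/def2-TZVP. The blind forecast of 19.0 kcal/mol for the barrier in electronic energy above the separated molecules at B3LYP-D3(BJ)/def2-TZVP//B3LYP-D3(BJ)/def2-SVP in the gas phase turned out 0.2 kcal/mol too high, which counts as a hit. On the same geometries the more reliable ωB97M-V/def2-TZVP gives this step a reaction energy of -36.6 kcal/mol.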